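Groups first, read off `COC(=O)C[N:7]=[C:10]=[N:2]C.C[C:9](=[O:5])[OH:4]>>COC(=O)C[NH:7]/[C:10](=[N:2]/C)[O:5][C:9](C)=[O:4]`: C10 is the middle carbon of the cumulated unit, double-bonded to both N7 and N2, and those two nitrogens are its only neighbours. N2 carries a methyl group; N7 carries a methylene, and that methylene leads on to a methyl ester. In the other molecule, acetic acid, C9 carries a methyl group, a double bond to O5 and a single bond to O4, and O4 carries H4, the only hydrogen on a heteroatom in either molecule. The step drawn here, read from left to right, is an addition of a carboxylic acid to a carbodiimide over a ring of six, giving the O-acylisourea. H4 passes from oxygen to nitrogen: O4-H4 breaks and N7-H4 forms. The carbonyl oxygen O5 attaches to the middle carbon, and C10-O5 is the new bond there. N7-C10 drops to a single bond. At the acid end, O5-C9 drops to a single bond and C9-O4 rises to a double bond. What is new in the product is the acetoxy group on C10 and the hydrogen on N7. Gas phase, electronic energies, barriers from the separated molecules; the geometries come from B3LYP-D3(BJ)/def2-SVP. Between M06-2X/def2-TZVP and ωB97M-V/def2-TZVP this step's barrier moves by -1.6 kcal/mol: from 9.9 kcal/mol to 8.3 kcal/mol. In its class the 53 steps computed alike have a median move of -1.3 kcal/mol; eight of ten are found in the span from -1.7 kcal/mol to -1.0 kcal/mol: this step lies inside that span. For a next step computed alike expect the barrier at ωB97M-V/def2-TZVP within 0.4 kcal/mol of its barrier at M06-2X/def2-TZVP plus the class's median: for eight of ten or more of the counted steps the allowance was enough. Left as they are, this step's two barriers are 1.6 kcal/mol apart; the median puts the sum at 8.6 kcal/mol, a distance of 0.3 kcal/mol: within the allowance. This step is itself among the 53 steps counted.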